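What did the forecaster have to work with? The two drawn structures, the list of bonds that change, the level and the medium. It had no geometry and no energy. I start from the same place.

I read the structures. Partner A is `[CH2:6]=[CH:1][C:2](=[CH2:5])Cl`, which bears C1, C2, C5 and C6, and partner B is `C/[CH:8]=[CH:3]/C#N`, which bears C3 and C8. Partner A carries a chlorine on C2. In partner B the cyano group stands on C3 and a methyl group stands on C8. C6-C8 forms and C5-C3 forms. That closes a ring, and the product `C[C@@H:8]1[CH2:6][CH:1]=[C:2](Cl)[CH2:5][C@H:3]1C#N` is a six-membered carbocycle. On the drawing C1-C2 rises to a double bond. C6-C1 drops to a single bond. C2-C5 drops to a single bond. C8-C3 drops to a single bond. The reacting atoms make a ring of six at the saddle point, and the path I follow is the exo one.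

Now the forecast. The forecaster reasoned from polarization. It reasoned that the chlorine on C2 leaves the neighbouring terminus C5 the less nucleophilic end of partner A, and that C6 would be the more nucleophilic one, but this premise is probably mistaken, since the chlorine's lone-pair donation should make C5 the more nucleophilic end. It thought that the cyano group pulls electron density away, so that C8 should be the electrophilic carbon of partner B. The forecaster concluded that C6-C8 should be the shorter of the two forming bonds at the saddle point, and that C5-C3 should be the longer. It expected the difference between them to stay moderate, since it judged one cyano group and one chlorine to be mild perturbations. The methyl group on C8 was expected to resist bond formation there somewhat, which should trim the difference further. For the barrier, the forecaster pictured a singly activated partner B meeting a partner A of middling reactivity, and it expected an ordinary value for that kind of ring closure. For the position of the saddle point, the forecaster thought of an energy-releasing ring closure with long forming bonds, and its guess was a central transition state.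

I move to the geometry. I commit to one bond at a time. The optimised saddle point has C6-C8 measuring 2.14 Å at the transition state. On that distance, the forecast of 2.14 Å for C6-C8 is exactly the calculated value and counts as a hit. The other new bond comes next, and the same structure shows C5-C3 measuring 2.37 Å. The forecast of 2.32 Å for C5-C3 is 0.05 Å shorter than the calculated value and counts as a hit.

The saddle point is a genuine one, with a single imaginary frequency of 490i cm-1. I look at what moves in that mode: of the stretching of the two forming bonds in the imaginary mode, C6-C8 makes up 58%.

Next I ask how high the saddle point stands. I need a convention before any energy: unless something else is named, an energy here is an enthalpy at ωB97M-V/def2-TZVP on geometries from B3LYP-D3(BJ)/def2-SVP in the gas phase, and a barrier is counted from the separated molecules. I begin with the two partners taken apart, where the 20.1 kcal/mol of electronic energy to distort partner A, the 12.0 kcal/mol of electronic energy to distort partner B and the electronic interaction energy of -17.1 kcal/mol between them add up to the barrier of 15.0 kcal/mol in electronic energy above the separated molecules at B3LYP-D3(BJ)/def2-SVP in the gas phase. Then I check what a surrounding medium does: going from the gas phase to a conductor-like polarizable continuum model of acetonitrile at B3LYP-D3(BJ)/def2-SVP, in electronic energy, moves the barrier, counted from the separated molecules, by 0.7 kcal/mol, which counts as about the same. Now the number I came for. The climb comes out as a barrier in enthalpy above the separated molecules at ωB97M-V/def2-TZVP//B3LYP-D3(BJ)/def2-SVP in the gas phase that comes to 22.0 kcal/mol. For this height, the blind forecast of 22.5 kcal/mol for the barrier in enthalpy above the separated molecules at ωB97M-V/def2-TZVP//B3LYP-D3(BJ)/def2-SVP in the gas phase lies 0.5 kcal/mol over the calculated value and counts as a hit.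

On the far side of the saddle point, the calculation finds a -42.3 kcal/mol reaction energy in enthalpy between the separate, relaxed molecules of the two sides at ωB97M-V/def2-TZVP//B3LYP-D3(BJ)/def2-SVP in the gas phase.

One question is left. Where along the way does the saddle point sit? I need bond orders for that, and a definition: by bond order is meant the Wiberg bond order in the IAO basis, by charge the IAO charge, at B3LYP-D3(BJ)/def2-SVP. I take the new bonds one by one. In the calculation, C6-C8 has covered 42% of the way to its product bond order at the transition state. Likewise, C5-C3 has covered 31% of the way to its product bond order. Over the pair, the two forming bonds have made 36% of their change in bond order on average. As to the position, the blind forecast that the transition state would be central does not hold: the saddle point is early.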